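`COC(=O)C[N+:2](=[CH2:4])[O-:3].CNC(=O)[CH:1]=[CH2:8]`

Start with the atoms that will react. N2 carries a formal positive charge. It is bonded to O3, which carries the formal negative charge, and by a double bond to C4, a methylene end. The third group on N2 is a methylene unit that leads to the ester group. In the other molecule, C1 bears the methylcarbamoyl group directly and is double-bonded to C8, a second methylene end. The reaction as drawn is `COC(=O)C[N+:2](=[CH2:4])[O-:3].CNC(=O)[CH:1]=[CH2:8]>>CNC(=O)[C@H:1]1[O:3][N:2](CC(=O)OC)[CH2:4][CH2:8]1`.

Across the arrow, C4 gains a bond to C8 and O3 gains a bond to C1: two bonds form. C4-N2 drops to a single bond, and so does C8-C1. The formal charges on N2 and O3 are gone in the product as drawn. The product holds a ring of five atoms, in which O3 is bonded to both C1 and N2, and C8 to both C1 and C4. The ester side chain stays on N2 and the methylcarbamoyl group stays on C1.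

The step drawn here, read from left to right, is a 1,3-dipolar cycloaddition of a nitrone to an alkene.

The transition state in this calculation is exo, and the non-reacting carbonyl group on C1 is s-cis. What follows is electronic energy at B3LYP-D3(BJ)/def2-SVP in the gas phase, with each barrier counted from the complex of the two partners, wherever nothing else is named. By bond order is meant the Wiberg bond order in the IAO basis, by charge the IAO charge.

The two new bonds are the ones to read at each point of the path, and the first look goes to the atoms C4 and C8, then to O3 and C1. 24% into the stretch of the path in which the bonds change, the electronic energy at B3LYP-D3(BJ)/def2-SVP in the gas phase stands at 6.5 kcal/mol above the complex of the two partners; C4-C8 is 2.38 Å long (bond order 0.18), O3-C1 is 2.42 Å long (0.13).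

Where on the path does the transition state lie? The transition state lies at 43% of the stretch of the path in which the bonds change.

How far have the bond changes come at that transition state? Judged by how far the bond changes have come at the transition state, 36% on average (under 40% early, over 60% late), the transition state is early; the per cent of the stretch says where it lies on the way, which is another measure.

How high is the barrier there? The calculation finds a barrier that comes to 9.2 kcal/mol above the complex of the two partners, in electronic energy at B3LYP-D3(BJ)/def2-SVP in the gas phase. Beside it stands a barrier that comes to 12.7 kcal/mol above the complex of the two partners, in electronic energy at ωB97M-V/def2-TZVP//B3LYP-D3(BJ)/def2-SVP in the gas phase.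

The path has a single stage.

Then the bonds to look at are again C4-C8 and O3-C1. 74% into the stretch of the path in which the bonds change, the electronic energy at B3LYP-D3(BJ)/def2-SVP in the gas phase stands at 3.7 kcal/mol below the complex of the two partners; C4-C8 is 1.63 Å long (bond order 0.89), O3-C1 is 1.97 Å long (0.60).

From the point at 74% of that stretch the energy has 24.5 kcal/mol yet to fall to the minimum at the product end of the path. For the step as drawn, the path has a reaction energy that comes to -28.2 kcal/mol between the minima at the two ends of the path, in electronic energy at B3LYP-D3(BJ)/def2-SVP in the gas phase.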